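Start with the two drawings, `C/[N:5]=[C:2](\C)[CH:7]=[C:4]=O` and `C/[C:2]([CH:7]=[C:4]=O)=[N:5]\N`. Both are open chains with a ketene at one end: C4 carries the oxygen and is double-bonded to C7. C7 is joined to C2, and C2 carries a methyl group and a double bond to N5. A bond from N5 to C4 closes a ring, and the products are `C[C:2]1=[CH:7][C:4](=O)[N:5]1C` and `C[C:2]1=[CH:7][C:4](=O)[N:5]1N`, each with a four-membered ring of N5, C4, C7 and C2. The new bond is N5-C4. In the same step C7-C4 drops to a single bond, C2-C7 rises to a double bond and C2-N5 drops to a single bond.

The two members differ in one group, the one on N5: methyl in one, amino in the other. That group sits directly on an atom that gains a bond. Everything else in the two drawings is the same.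

The forecaster reasoned that the comparison would come down to how strongly N5 could give electrons to C4. A methyl group was thought to do little beyond a mild push. The forecaster argued that the lone pair of the amino group would repel the lone pair on N5 and push it up in energy. The forecaster expected a stronger nucleophile at N5 from that repulsion. It reasoned that the inductive pull of a second nitrogen would work the other way, and it judged that the lone-pair effect would outweigh that pull. The forecaster concluded that the amino member would have the lower barrier, and it also guessed the size of that gap.

Energies are given in electronic energy at ωB97M-V/def2-TZVP//B3LYP-D3(BJ)/def2-SVP in the gas phase, unless something else is named, and a barrier is counted from the minimum at the reactant end of the path. Now the barriers. The blind forecast that the amino member would have the lower barrier does not hold: the barrier in electronic energy above the minimum at the reactant end of the path at ωB97M-V/def2-TZVP//B3LYP-D3(BJ)/def2-SVP in the gas phase for the methyl member, 15.1 kcal/mol, is lower than that for the amino member, 17.0 kcal/mol. The blind forecast of 2.0 kcal/mol for the gap by which the amino member would lie below the other, both barriers taken in electronic energy above the minimum at the reactant end of the path at ωB97M-V/def2-TZVP//B3LYP-D3(BJ)/def2-SVP in the gas phase, came out 3.9 kcal/mol too large. Going from methyl to amino on N5, the barrier in electronic energy above the minimum at the reactant end of the path at ωB97M-V/def2-TZVP//B3LYP-D3(BJ)/def2-SVP in the gas phase of the amino member lies 1.9 kcal/mol above that of the methyl member.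

Now to each transition state, where the reacting atoms form a ring of four atoms. The changed group stands on N5, and the next bond to ask about is N5-C4. By bond order is meant the Wiberg bond order in the IAO basis, at B3LYP-D3(BJ)/def2-SVP. For that bond, the two members are about the same in the N5-C4 distance and the share of its change in bond order that N5-C4 has made, all at the transition state. Along the path, the transition state is central in both members. With the ring closed, the reaction energy in electronic energy between the minima at the two ends of the path at ωB97M-V/def2-TZVP//B3LYP-D3(BJ)/def2-SVP in the gas phase for the amino member, 6.6 kcal/mol, is higher than that for the methyl member, 3.6 kcal/mol.

One more pair of barriers remains. The methyl member shows a 13.5 kcal/mol barrier in electronic energy above the minimum at the reactant end of the path at B3LYP-D3(BJ)/def2-SVP in the gas phase for the methyl member. The amino member shows a 16.2 kcal/mol barrier in electronic energy above the minimum at the reactant end of the path at B3LYP-D3(BJ)/def2-SVP in the gas phase for the amino member.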